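`[CH2:5]=[N+:3]=[N-:4].CO[C:9](C)=[CH2:7]>>CO[C@:9]1(C)[CH2:5][N:3]=[N:4][CH2:7]1`

`[CH2:5]=[N+:3]=[N-:4].C[C:9]([N+](=O)[O-])=[CH2:7]>>C[C@@:9]1([N+](=O)[O-])[CH2:5][N:3]=[N:4][CH2:7]1`

As drawn, from left to right, either reaction is a 1,3-dipolar cycloaddition of a diazo compound to an alkene.

Same in both: the diazo compound is diazomethane, `[CH2:5]=[N+:3]=[N-:4]`, with its carbon C5 on the central nitrogen N3 and the terminal nitrogen N4 on N3. Same alkene frame too: a methylene end, C7, double-bonded to C9, and a methyl group on C9. Two bonds form in each reaction, C5-C9 and N4-C7. C5-N3 drops to a single bond, C9-C7 drops to a single bond, and no bond breaks outright. Now the one change, on C9 itself, an atom that gets a new bond. The methoxy member has a methoxy group there, attached through oxygen. The nitro member has a nitro group there, attached through nitrogen. Products: a five-membered ring of C5, N3, N4, C7 and C9, with a nitrogen-nitrogen double bond. C9 sits between the ring methylenes C5 and C7 and holds the methyl group and the methoxy or nitro group.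

At 1.0 kcal/mol or less a gap counts as too close to call; the two barriers have one kind of zero: the separated molecules; every barrier below is an electronic energy in the gas phase; no structure is optimised anew for either level: the geometries are those of B3LYP-D3(BJ)/def2-SVP.

The barriers at B3LYP-D3(BJ)/def2-SVP are 20.5 kcal/mol for the methoxy member and 9.6 kcal/mol for the nitro member; the nitro member's is the lower by 10.9 kcal/mol.

At ωB97M-V/def2-TZVP one finds a barrier of 24.3 kcal/mol for the methoxy member and of 13.1 kcal/mol for the nitro member; the nitro member's is the lower by 11.2 kcal/mol.

The barriers move by +3.8 kcal/mol for the methoxy member and by +3.5 kcal/mol for the nitro member between B3LYP-D3(BJ)/def2-SVP and ωB97M-V/def2-TZVP; taken as the nitro member's barrier less the methoxy member's, the gap is -10.9 kcal/mol at B3LYP-D3(BJ)/def2-SVP and -11.2 kcal/mol at ωB97M-V/def2-TZVP, a move of 0.3 kcal/mol.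

Among 122 counted pairs that 139 reactions of the class form, barriers move by 3.6 kcal/mol in the median, gaps by 0.3 kcal/mol, each taken without its sign; in eight of ten pairs the gap moves by 0.6 kcal/mol at most; among the 102 pairs with a called gap at B3LYP-D3(BJ)/def2-SVP the order is the same at ωB97M-V/def2-TZVP for 99, the other way round for none and too close to call for 3; the count holds this pair too.

If a further pair of this class is in question, the gap at ωB97M-V/def2-TZVP is usually found within 0.6 kcal/mol of the gap at B3LYP-D3(BJ)/def2-SVP; the barriers themselves move at least twice as far: 3.6 kcal/mol in the median against 0.3 kcal/mol; how true either level is lies outside these numbers.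

This pair's gap moves by 0.3 kcal/mol, within the 0.6 kcal/mol that eight of ten keep; and the order stands: the lower barrier is the nitro member's at B3LYP-D3(BJ)/def2-SVP and at ωB97M-V/def2-TZVP.

How often such an estimate holds was counted on some computed cases of the class; for further cases it may hold less often.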